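The bonds that have to be made and broken carry their atom labels in `FC(F)[C:2]#[N+:1][S-:9].[CH2:4]=[O:6]>>FC(F)[C:2]1=[N:1][S:9][O:6][CH2:4]1`. The step drawn here, read from left to right, is a 1,3-dipolar cycloaddition of a nitrile sulfide to a carbonyl group. This way round is one of two ways in which these two partners could add; calculation alone does not settle which way such partners take in an experiment. The new C2-C4 bond joins the carbon end of the nitrile sulfide to the carbon of the carbonyl group, and the new S9-O6 bond joins its sulfur end to the oxygen. No bond breaks outright: C2-N1 drops to a double bond and C4-O6 drops to a single bond. In `FC(F)[C:2]#[N+:1][S-:9]`, a difluoromethyl group sits on C2, N1 bears the formal positive charge and S9 the formal negative charge. The partner `[CH2:4]=[O:6]` is formaldehyde, with two hydrogens on C4. The product `FC(F)[C:2]1=[N:1][S:9][O:6][CH2:4]1` has a new five-membered ring and no formal charges; C4 is now a ring methylene between C2 and O6, and S9 stands between N1 and O6. On geometries from B3LYP-D3(BJ)/def2-SVP throughout: electronic energies in the gas phase, with barriers from the separated molecules. This step's barrier reads 6.5 kcal/mol at B3LYP-D3(BJ)/def2-SVP and 8.7 kcal/mol at B3LYP-D3(BJ)/def2-TZVP, a move by +2.2 kcal/mol. Eight of ten of the 52 steps of its class computed alike show a move between +2.4 kcal/mol and +4.2 kcal/mol, with a median of +3.3 kcal/mol: this step lies under the lower end of that span. The class's median added to the barrier at B3LYP-D3(BJ)/def2-SVP estimates the barrier at B3LYP-D3(BJ)/def2-TZVP for a next step computed alike, 0.9 kcal/mol being the allowance: no fewer than eight of ten counted steps lay within the allowance. Left as it stands, this step's 6.5 kcal/mol at B3LYP-D3(BJ)/def2-SVP lies 2.2 kcal/mol from its barrier at B3LYP-D3(BJ)/def2-TZVP; the sum with the median, 9.8 kcal/mol, is 1.1 kcal/mol off, outside the allowance. The 52 steps counted do not include this step.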